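Every bond stays in place through this step, and the start and the end are drawn alike. The rings, the sulfonyl group and the chlorine all keep their neighbours. I draw the molecule first. `CS(=O)(=O)N(C[C:4]([NH:2][c:3]1ncc(F)c[cH:5]1)=[O:6])c1ccccc1Cl`

I read it from the left. A methanesulfonyl group sits on a nitrogen. That nitrogen also carries a chlorophenyl ring and a methylene. The methylene leads to the carbonyl carbon C4, which holds O6. C4 is bonded to N2. N2 holds H2 and C3. C3 belongs to a pyridine ring that bears a fluorine. C3 has the ring nitrogen on one side and C5 on the other.

The motion is a rotation around the carbon-nitrogen bond in an N-aryl amide. I take C4-N2 as my axis. O6 and the methylene sit on its carbonyl end. H2 and the pyridine ring sit on its other end. A neural network potential named OrbMol v2 yielded the energies and coordinates. I list what the drawing leaves open. Which atom faces O6 at each end? By what path do the groups pass O6? Does the axis stretch on the way up? Does N2 stay in one plane? Does the ring stay put? How high is the pass?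

I begin with the torsions. C3 and H2 trade places: C3 is on the side of O6 at the outset, H2 at the finish. The torsion angle O6-C4-N2-H2 is about 180° at the outset, 67° at the top and about 10° at the finish. The torsion O6-C4-N2-C3 is about 0° at the outset, -62° at the top and about -170° at the finish. At the top C3 and H2 straddle the carbonyl plane and lean toward O6.

Next I check the bonds. C4-N2 is 1.36 Å at the outset, 1.44 Å at the top and 1.37 Å at the finish. C4-O6 is 1.21 Å at the outset, 1.20 Å at the top and 1.21 Å at the finish. The sum of the three bond angles at N2 reads about 340° at the top, against 360° at the outset and 360° at the finish.

Then I look at the pyridine end. The group joined through N2-C3 turns as well. At the outset the tilt about N2-C3, counted from flat, is about 5°, at the top about 30°, at the finish about 45°.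

Last come the energies. Barriers count from the starting minimum, in gas-phase electronic energy. The second minimum sits 3.9 kcal/mol above the first. I read a 13.7 kcal/mol barrier on the way up. One starting conformer underlies the barrier. The step also has a barrier of 9.8 kcal/mol for the way back. OrbMol v2 imitates ωB97M-V in def2-TZVPD. I keep one further route in mind. Just one of the two paths over the top was calculated.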